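What barrier and what lengths of the two changing bonds belong to this reaction: `n1c(cc2nc(C)c(C[N:7]3CCN(c4ccccc4)CC3)n2c1)C.[CH2:6](C=C)[Br:1]>>c1cc(ccc1)N1CC[N+:7]([CH2:6]C=C)(CC1)Cc1c(nc2cc(ncn12)C)C.[Br-:1]`?

The forecaster reasoned that two neutral molecules must become a cation paired with a bromide anion. It thought that the ring nitrogen N7 would attack C6 from the back and push out bromide. The forecaster argued that charge must build up with only the attraction of the developing pair and the polarisable bicyclic ring system to help. It judged that the transition state should therefore sit late. It expected the nearby ring and methylene hydrogens to give the departing bromide some stabilising contacts. It reasoned that the vinyl pi system next to C6 should stabilise the trigonal carbon at the saddle point. It assumed that bromide would be a good leaving group. The forecaster reasoned that the groups around N7 should push the barrier the other way. It assumed that the penalty for bringing the partners together should be mostly excluded from the count, so that the barrier should stay close to the electronic one. For the geometry, the forecaster expected C6-Br1 to be strongly stretched from its normal length. It expected N7-C6 to stay clearly longer than a normal ammonium bond, with the groups around N7 keeping it from getting shorter.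

The drawing shows a halide displacement at carbon by a tertiary amine. N7-C6 forms and C6-Br1 breaks, and N7 carries a formal positive charge in the product.

A neural network potential named OrbMol v2 produced the coordinates and energies. For this step, gas-phase free energy (298 K, 1 atm, low modes treated after Grimme) is meant, counted from the complex of the two partners, except where stated. This step has a barrier of 31.6 kcal/mol. The blind forecast of 19.0 kcal/mol for the barrier turned out 12.6 kcal/mol too low. The barrier comes from a single initial conformer.

The two bonds remain. GFN2-xTB yielded both the charges and the Wiberg bond orders. For the new bond, the optimised structures have N7-C6 of length 1.52 Å at the path's product end. The saddle point shows N7-C6 with a bond order of 0.35 in the transition state. Its geometry has an N7-C6 separation of 1.99 Å in the transition state. The forecast of 2.10 Å for N7-C6 proved 0.11 Å too long.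

For the bond to bromine, the calculation finds a C6-Br1 distance of 1.96 Å in the path's first minimum. The saddle point carries C6-Br1 with a bond order of 0.45 at the saddle. The same structure has C6-Br1 at 2.55 Å in the transition state. The guess of 2.50 Å for C6-Br1 lay 0.05 Å too short. The potential stands in for ωB97M-V with def2-TZVPD.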